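Look first at the reaction in front of you: `C[c:1]1nc[cH:7][n:8][n:6]1.c1csc([C:4]#[CH:3])c1>>C[c:1]1nc[cH:7][cH:3][c:4]1-c1cccs1.[N:8]#[N:6]`. In the ring on the left, C1 carries the methyl group and is bonded to N6, while C7 carries a hydrogen and is bonded to N8. In the alkyne, C4 carries the thiophene ring and C3 carries a hydrogen. What has to change? C1-C4 and C7-C3 form, C1-N6 and N8-C7 break, and N6 and N8 leave as dinitrogen.

The step drawn here, read from left to right, is a Diels-Alder reaction of a triazine or pyridazine with an alkyne in which dinitrogen leaves in the same kinetic step.

From the saddle point the path followed at this level leads down to the aromatic ring and dinitrogen and passes the bicyclic adduct's geometry without stopping at a minimum.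

How high is the barrier of this step? Which number do you quote for it? And how far does that number move with the kind of energy, the level of theory and the medium?

Start with a convention: unless something else is named, an energy here is an electronic energy at ωB97M-V/def2-TZVP on geometries from B3LYP-D3(BJ)/def2-SVP in the gas phase and a barrier is counted from the separated molecules. For the bare electronic energy, the calculation gives you a barrier of 25.4 kcal/mol in electronic energy above the separated molecules at ωB97M-V/def2-TZVP//B3LYP-D3(BJ)/def2-SVP in the gas phase.

Now go through the kinds of energy. Zero-point energy is the vibrational energy that a molecule keeps even in its lowest vibrational state. Bring that in and you have a barrier of 26.1 kcal/mol in electronic energy with zero-point energy above the separated molecules at ωB97M-V/def2-TZVP//B3LYP-D3(BJ)/def2-SVP in the gas phase. What about enthalpy? Here you find a barrier of 25.6 kcal/mol in enthalpy above the separated molecules at ωB97M-V/def2-TZVP//B3LYP-D3(BJ)/def2-SVP in the gas phase. Free energy comes next, and the saddle point stands at a barrier of 39.3 kcal/mol in free energy (harmonic, 1 atm) above the separated molecules at ωB97M-V/def2-TZVP//B3LYP-D3(BJ)/def2-SVP in the gas phase. Treat the low modes differently and you get a barrier of 40.0 kcal/mol in free energy (low modes after Grimme, 1 atm) above the separated molecules at ωB97M-V/def2-TZVP//B3LYP-D3(BJ)/def2-SVP in the gas phase. Change the standard state and you read a barrier of 37.4 kcal/mol in free energy (harmonic, 1 M) above the separated molecules at ωB97M-V/def2-TZVP//B3LYP-D3(BJ)/def2-SVP in the gas phase. With both changes you arrive at a barrier of 38.1 kcal/mol in free energy (low modes after Grimme, 1 M) above the separated molecules at ωB97M-V/def2-TZVP//B3LYP-D3(BJ)/def2-SVP in the gas phase.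

Now keep the geometries and change the method. Level after level on the same structures (the saddle point and the minima on both sides, from B3LYP-D3(BJ)/def2-SVP), the barrier in electronic energy above the separated molecules in the gas phase reads 18.6 kcal/mol at B3LYP-D3(BJ)/def2-SVP, 21.8 kcal/mol at B3LYP-D3(BJ)/def2-TZVP, 23.0 kcal/mol at M06-2X/6-311+G(d,p), 22.1 kcal/mol at M06-2X/6-31G(d) and 25.4 kcal/mol at ωB97M-V/def2-TZVP. Look at the steps between them, one at a time. Set against B3LYP-D3(BJ)/def2-SVP, B3LYP-D3(BJ)/def2-TZVP//B3LYP-D3(BJ)/def2-SVP raises the barrier, counted from the separated molecules, by 3.2 kcal/mol; both barriers are in electronic energy in the gas phase. Next, set against B3LYP-D3(BJ)/def2-SVP, M06-2X/6-311+G(d,p)//B3LYP-D3(BJ)/def2-SVP raises the barrier, counted from the separated molecules, by 4.4 kcal/mol; both barriers are in electronic energy in the gas phase. And set against B3LYP-D3(BJ)/def2-SVP, M06-2X/6-31G(d)//B3LYP-D3(BJ)/def2-SVP raises the barrier, counted from the separated molecules, by 3.5 kcal/mol; both barriers are in electronic energy in the gas phase.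

Last, what does a solvent continuum do? At B3LYP-D3(BJ)/def2-SVP, in electronic energy, a conductor-like polarizable continuum model of acetonitrile in place of the gas phase moves the barrier, counted from the separated molecules, by 0.6 kcal/mol: the two values count as about the same. Then at B3LYP-D3(BJ)/def2-SVP, in electronic energy, the SMD (solvation model based on density) continuum model of acetonitrile in place of the gas phase raises the barrier, counted from the separated molecules, by 1.3 kcal/mol. Turn to the other solvent, and at B3LYP-D3(BJ)/def2-SVP, in electronic energy, a conductor-like polarizable continuum model of toluene in place of the gas phase moves the barrier, counted from the separated molecules, by 0.4 kcal/mol: the two values count as about the same. Finally, at B3LYP-D3(BJ)/def2-SVP, in electronic energy, the SMD (solvation model based on density) continuum model of toluene in place of the gas phase raises the barrier, counted from the separated molecules, by 1.6 kcal/mol.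

Where does the step lead? The path has a reaction energy that comes to -91.5 kcal/mol in electronic energy between the minima at the two ends of the path at B3LYP-D3(BJ)/def2-SVP in the gas phase. The step has a reaction energy that comes to -95.2 kcal/mol in electronic energy between the minima at the two ends of the path at ωB97M-V/def2-TZVP//B3LYP-D3(BJ)/def2-SVP in the gas phase.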